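`Fc1ccc(-c2ccc[n:1]c2)cc1.C[C:2](=[O:4])[O:6][OH:3]`

Two carbons bearing hydrogen are bonded to N1, the nitrogen of the six-membered ring in `Fc1ccc(-c2ccc[n:1]c2)cc1`, and one of them is bonded to the ring carbon that carries a phenyl ring with fluorine at its para position. In `C[C:2](=[O:4])[O:6][OH:3]`, O3 carries H3 and is bonded to O6, O6 is bonded to C2, and C2 bears a methyl group and a double bond to O4. The whole step as drawn is `Fc1ccc(-c2ccc[n:1]c2)cc1.C[C:2](=[O:4])[O:6][OH:3]>>Fc1ccc(-c2ccc[n+:1]([O-:3])c2)cc1.C[C:2]([OH:4])=[O:6]`. As drawn, from left to right, this step is an oxidation of a pyridine at nitrogen to its N-oxide by a peracid. Two bonds form, N1-O3 and H3-O4, and two break, O3-H3 and O3-O6. C2-O4 drops to a single bond, and O6-C2 rises to a double bond. On the product side, N1 carries a positive formal charge and O3 a negative one. The saddle point of this step and the minima on both sides were optimised at B3LYP-D3(BJ)/def2-SVP, and every other level here is a single point on those geometries. How far does each other level shift the barrier from its value at the geometry's own level? How high does the barrier stand at each level, and what does each level give for the energy between the two sides? Energies are given in electronic energy at B3LYP-D3(BJ)/def2-SVP in the gas phase, unless something else is named, and a barrier is counted from the separated molecules.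

The first shift belongs to the dispersion term: at B3LYP-D3(BJ)/def2-SVP, in electronic energy, the D3(BJ) dispersion term lowers the barrier, counted from the separated molecules, by 2.9 kcal/mol. The next two levels share a functional and differ in basis set. Set against B3LYP-D3(BJ)/def2-SVP, PBE0-D3(BJ)/def2-SVP//B3LYP-D3(BJ)/def2-SVP raises the barrier, counted from the separated molecules, by 3.6 kcal/mol, both in electronic energy in the gas phase. With the second basis set of that pair, set against B3LYP-D3(BJ)/def2-SVP, PBE0-D3(BJ)/def2-TZVP//B3LYP-D3(BJ)/def2-SVP raises the barrier, counted from the separated molecules, by 5.3 kcal/mol, both in electronic energy in the gas phase. Two further levels remain, each with a functional and a basis set of its own. Set against B3LYP-D3(BJ)/def2-SVP, M06-2X/6-311+G(d,p)//B3LYP-D3(BJ)/def2-SVP raises the barrier, counted from the separated molecules, by 12.3 kcal/mol, both in electronic energy in the gas phase. For the remaining level, set against B3LYP-D3(BJ)/def2-SVP, ωB97X-D/def2-TZVP//B3LYP-D3(BJ)/def2-SVP raises the barrier, counted from the separated molecules, by 10.3 kcal/mol, both in electronic energy in the gas phase.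

With the shifts in place, the barriers themselves come in the same order of levels. The order opens with a barrier in electronic energy above the separated molecules at B3LYP-D3(BJ)/def2-SVP in the gas phase that comes to 12.1 kcal/mol. Next comes a barrier in electronic energy above the separated molecules at B3LYP/def2-SVP//B3LYP-D3(BJ)/def2-SVP in the gas phase that comes to 15.0 kcal/mol. The pair that shares a functional brings a barrier in electronic energy above the separated molecules at PBE0-D3(BJ)/def2-SVP//B3LYP-D3(BJ)/def2-SVP in the gas phase that comes to 15.7 kcal/mol and a barrier in electronic energy above the separated molecules at PBE0-D3(BJ)/def2-TZVP//B3LYP-D3(BJ)/def2-SVP in the gas phase that comes to 17.4 kcal/mol. Then stands a barrier in electronic energy above the separated molecules at M06-2X/6-311+G(d,p)//B3LYP-D3(BJ)/def2-SVP in the gas phase that comes to 24.4 kcal/mol. The order closes with a barrier in electronic energy above the separated molecules at ωB97X-D/def2-TZVP//B3LYP-D3(BJ)/def2-SVP in the gas phase that comes to 22.4 kcal/mol.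

At the other end of the path stand the separated products, and the same six levels apply. The order opens with a reaction energy in electronic energy between the separate, relaxed molecules of the two sides at B3LYP-D3(BJ)/def2-SVP in the gas phase that comes to -25.6 kcal/mol. Next comes a reaction energy in electronic energy between the separate, relaxed molecules of the two sides at B3LYP/def2-SVP//B3LYP-D3(BJ)/def2-SVP in the gas phase that comes to -25.3 kcal/mol. The pair that shares a functional brings a reaction energy in electronic energy between the separate, relaxed molecules of the two sides at PBE0-D3(BJ)/def2-SVP//B3LYP-D3(BJ)/def2-SVP in the gas phase that comes to -27.4 kcal/mol and a reaction energy in electronic energy between the separate, relaxed molecules of the two sides at PBE0-D3(BJ)/def2-TZVP//B3LYP-D3(BJ)/def2-SVP in the gas phase that comes to -26.2 kcal/mol. Then stands a reaction energy in electronic energy between the separate, relaxed molecules of the two sides at M06-2X/6-311+G(d,p)//B3LYP-D3(BJ)/def2-SVP in the gas phase that comes to -24.6 kcal/mol. The order closes with a reaction energy in electronic energy between the separate, relaxed molecules of the two sides at ωB97X-D/def2-TZVP//B3LYP-D3(BJ)/def2-SVP in the gas phase that comes to -24.7 kcal/mol.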